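`[CH2:9]=[N+:2]=[N-:3].C[C:7]#[C:6]C1OCCO1`

C7 and C6 are the two carbons of the triple bond. C7 carries a methyl group and C6 carries an acetal carbon. That acetal carbon belongs to a five-membered ring with two oxygens. Neither end of the triple bond bears a hydrogen. The other reactant has a methylene end, C9, bonded to N2, and N2 is bonded to N3. The reaction as drawn is `[CH2:9]=[N+:2]=[N-:3].C[C:7]#[C:6]C1OCCO1>>C[C:7]1=[C:6](C2OCCO2)[CH2:9][N:2]=[N:3]1`. The step drawn here, read from left to right, is a 1,3-dipolar cycloaddition of a diazo compound to an alkyne. Two bonds form, C9-C6 and N3-C7, so a ring of five atoms closes through C9, N2, N3, C7 and C6. In the drawn product, C6-C7 is a double bond inside that ring and C9-N2 drops to a single bond.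

From these structures the forecaster reasoned that neither substituent was a conjugating acceptor. It expected the alkyne to be a poor electrophile toward the nucleophilic carbon end of the dipole. The frontier orbital gap should then be larger than for an activated partner, and that should push the barrier upward. The forecaster argued that trading two pi bonds for two sigma bonds would release a great deal of energy. It expected that gain to be tempered by the loss of the stabilisation that the two substituents lent the triple bond.

For the discussion that follows, unless something else is named, an energy here is an electronic energy at ωB97M-V/def2-TZVP on geometries from B3LYP-D3(BJ)/def2-SVP in the gas phase and a barrier is counted from the complex of the two partners. For the bare electronic energy the calculation gives a 20.2 kcal/mol barrier at ωB97M-V/def2-TZVP//B3LYP-D3(BJ)/def2-SVP in the gas phase, in electronic energy, above the complex of the two partners. On the height of that climb, the blind forecast of 22.0 kcal/mol for the barrier in electronic energy above the complex of the two partners at ωB97M-V/def2-TZVP//B3LYP-D3(BJ)/def2-SVP in the gas phase was 1.8 kcal/mol too high, which counts as a hit.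

The same saddle point can be quoted in several kinds of energy, each correct on its own terms. Zero-point energy is the vibrational energy that a molecule retains even in its lowest vibrational state. Once that term is included, the calculation has a 20.4 kcal/mol barrier at ωB97M-V/def2-TZVP//B3LYP-D3(BJ)/def2-SVP in the gas phase, in electronic energy with zero-point energy, above the complex of the two partners. The barrier, counted from the complex of the two partners, moves by 0.2 kcal/mol when electronic energy with zero-point energy takes the place of electronic energy at B3LYP-D3(BJ)/def2-SVP in the gas phase: the two values count as about the same. Enthalpy comes next, with a 19.5 kcal/mol barrier at ωB97M-V/def2-TZVP//B3LYP-D3(BJ)/def2-SVP in the gas phase, in enthalpy, above the complex of the two partners. The harmonic treatment of free energy yields a 22.6 kcal/mol barrier at ωB97M-V/def2-TZVP//B3LYP-D3(BJ)/def2-SVP in the gas phase, in free energy (harmonic, 1 atm), above the complex of the two partners. The barrier, counted from the complex of the two partners, rises by 2.4 kcal/mol when free energy (harmonic, 1 atm) takes the place of electronic energy at B3LYP-D3(BJ)/def2-SVP in the gas phase. The treatment of the low modes after Grimme leads to a 21.8 kcal/mol barrier at ωB97M-V/def2-TZVP//B3LYP-D3(BJ)/def2-SVP in the gas phase, in free energy (low modes after Grimme, 1 atm), above the complex of the two partners.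

The last change is the standard state. In the harmonic treatment the climb comes to a 22.6 kcal/mol barrier at ωB97M-V/def2-TZVP//B3LYP-D3(BJ)/def2-SVP in the gas phase, in free energy (harmonic, 1 M), above the complex of the two partners. The treatment after Grimme arrives at a 21.8 kcal/mol barrier at ωB97M-V/def2-TZVP//B3LYP-D3(BJ)/def2-SVP in the gas phase, in free energy (low modes after Grimme, 1 M), above the complex of the two partners.

What remains is where the step leads. The step has a reaction energy of -48.9 kcal/mol at B3LYP-D3(BJ)/def2-SVP in the gas phase, in electronic energy, between the minima at the two ends of the path. It also has a reaction energy of -53.8 kcal/mol at ωB97M-V/def2-TZVP//B3LYP-D3(BJ)/def2-SVP in the gas phase, in electronic energy, between the minima at the two ends of the path. The blind forecast of -40.0 kcal/mol for the reaction energy in electronic energy between the minima at the two ends of the path at ωB97M-V/def2-TZVP//B3LYP-D3(BJ)/def2-SVP in the gas phase was 13.8 kcal/mol too high.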